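`CC(C)/[CH:3]=[S+:5]/[O-:4].C1CC1[CH:2]=[CH2:1]>>CC(C)[C@@H:3]1[S:5][O:4][CH2:1][C@H:2]1C1CC1`

`CC(C)/[CH:3]=[S+:5]/[O-:4].C1CC([CH:2]=[CH2:1])C1>>CC(C)[C@H:3]1[S:5][O:4][CH2:1][C@@H:2]1C1CCC1`

Read from left to right, both reactions drawn here are of one class: each is a 1,3-dipolar cycloaddition of a sulfine (a thiocarbonyl oxide) to an alkene.

One group separates the two drawings: the cyclopropyl member carries a three-membered carbon ring on C2 of the alkene, and the cyclobutyl member carries a four-membered carbon ring on that same atom. The rest of the drawing is common to both reactions. The sulfine has an isopropyl group and a hydrogen on C3, a double bond from C3 to S5, and O4 attached to S5; S5 bears the formal plus charge and O4 the formal minus charge. In the alkene, C2 holds the ring substituent and a hydrogen, and C1 is the methylene end. Two bonds form, C3-C2 and O4-C1, and none breaks as drawn. C3-S5 drops to a single bond, and so does C2-C1. The changed group therefore sits directly on an atom that takes a new bond, and its own ring stays intact in the drawing. Each product is a saturated five-membered ring running C3, S5, O4, C1, C2, with no formal charges, and C3 and C2 are stereocentres in both.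

The barriers are given at B3LYP-D3(BJ)/def2-SVP, in the gas phase, all of them; one set of geometries, from B3LYP-D3(BJ)/def2-SVP, serves both kinds of energy, and the harmonic frequencies come from there too; the two barriers have the same kind of zero: the separated molecules; a gap is called only where it is larger than 1.0 kcal/mol; a free energy here means 298.15 K and an ideal gas at 1 atm for every molecule; from two separated molecules a barrier in free energy also counts the free motion that is lost when the two move as one at the saddle point, which the electronic energy leaves out.

The barriers in electronic energy are 12.2 kcal/mol for the cyclopropyl member and 11.1 kcal/mol for the cyclobutyl member: the two lie 1.1 kcal/mol apart, and the cyclobutyl member has the lower barrier.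

In free energy one finds a barrier of 26.6 kcal/mol for the cyclopropyl member and of 25.7 kcal/mol for the cyclobutyl member, a gap of 0.9 kcal/mol: too close to call.

With the change of the kind of energy the cyclopropyl member's barrier moves by +14.4 kcal/mol and the cyclobutyl member's by +14.6 kcal/mol; the gap between the two, counted as the cyclobutyl member's barrier less the cyclopropyl member's, changes from -1.1 kcal/mol to -0.9 kcal/mol, by 0.2 kcal/mol.

Over 436 counted pairs, made of 356 reactions of this class, a gap moves by 0.4 kcal/mol in the median where a barrier moves by 14.8 kcal/mol (sizes alone), and by 0.8 kcal/mol or less in eight pairs of ten; where the gap is called in electronic energy, in 297 pairs, the order holds in free energy in 245, turns in none and is too close to call in 52; this pair is one of those counted.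

When a further pair of the class is taken up, the estimate of the gap in free energy is the gap in electronic energy, to within 0.8 kcal/mol in eight cases of ten; a barrier by itself moves by 14.8 kcal/mol in the median, at least twice as far as a gap (0.4 kcal/mol); these numbers are on the change of the kind of energy alone, not on how true the harmonic treatment is.

Here the gap moves by 0.2 kcal/mol, which is within the allowance of 0.8 kcal/mol; the pair's order, called in electronic energy, comes too close to call in free energy.

How often such an estimate holds was counted on some computed cases of the class; for further cases it may hold less often.

Oxidised sulfur needs a larger basis than def2-SVP. On the same geometries the more reliable ωB97M-V/def2-TZVP gives electronic barriers of 23.4 kcal/mol for the cyclopropyl member and 22.2 kcal/mol for the cyclobutyl member.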